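`CC(C)(c1ccc(F)cc1)[S@H+:5][SiH2-:3]`

In the structure on the left, sulfur S5 carries three substituents and a formal positive charge: the hydrogen H5, the silicon atom Si3, and a carbon that bears two methyl groups and a benzene ring with a fluorine atom para to that carbon. Si3 stands next to S5, carries two hydrogens and a formal negative charge, and has no bond to H5. As drawn, the reaction is `CC(C)(c1ccc(F)cc1)[S@H+:5][SiH2-:3]>>CC(C)(c1ccc(F)cc1)[S:5][SiH3:3]`. On the right, S5 is neutral and carries two substituents, the same carbon and Si3, while Si3 is neutral and carries three hydrogens, the former H5 among them. As drawn, from left to right, this step is a shift of a hydrogen from sulfur to silicon in the Lewis adduct of a silylene with a single thiol molecule, the second half of the insertion into the S-H bond, computed in the gas phase. Of the bonds to H5, Si3-H5 forms and S5-H5 breaks. Si3-S5 is drawn as a single bond on both sides of the arrow, so H5 passes between two atoms that are joined throughout. The fluorine atom sits on the ring, several bonds from S5, and no bond of the ring, of the methyl groups or of the carbon that holds them changes as drawn. The reacting atoms are therefore S5, Si3 and H5.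

By bond order is meant the Wiberg bond order in the IAO basis, by charge the IAO charge. Energies are given in electronic energy at B3LYP-D3(BJ)/def2-SVP in the gas phase and a barrier is counted from the minimum at the reactant end of the path, unless something else is named. The atoms to watch along the path are H5, S5 and Si3, and with them the two bonds that H5 makes to its neighbours. Once 27% of the stretch of the path in which the bonds change lies behind, the electronic energy at B3LYP-D3(BJ)/def2-SVP in the gas phase has come to 13.7 kcal/mol above the minimum at the reactant end of the path; Si3-H5 measures 1.97 Å (bond order 0.18), S5-H5 measures 1.40 Å (0.79). Where does the transition state lie? The transition state lies at 63% of the stretch of the path in which the bonds change. How high is the barrier at that point? The climb comes to a 16.6 kcal/mol barrier at B3LYP-D3(BJ)/def2-SVP in the gas phase, in electronic energy, above the minimum at the reactant end of the path, and beside it stands a 19.9 kcal/mol barrier at ωB97M-V/def2-TZVP//B3LYP-D3(BJ)/def2-SVP in the gas phase, in electronic energy, above the minimum at the reactant end of the path. How far have the bond changes come at the saddle point? Judged by how far the bond changes have come at the transition state, 59% on average (under 40% early, over 60% late), the transition state is central; the per cent of the stretch says where it lies on the way, which is another measure. The path runs in one stage. On the far side of the saddle point, the atoms to look at are again H5, S5 and Si3. Once 93% of the stretch of the path in which the bonds change lies behind, the electronic energy at B3LYP-D3(BJ)/def2-SVP in the gas phase has come to 11.0 kcal/mol above the minimum at the reactant end of the path; Si3-H5 measures 1.51 Å (bond order 0.85), S5-H5 measures 1.98 Å (0.13). The point at 93% of that stretch is not the path's end: its energy stands 54.8 kcal/mol above the minimum at the product end of the path. The step has a reaction energy of -43.8 kcal/mol at B3LYP-D3(BJ)/def2-SVP in the gas phase, in electronic energy, between the minima at the two ends of the path.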